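`O=[C:4]=[CH:5]F.O=[C:2]=[CH:3]F`

Start with what you can read off the drawings. Both reactions use the same partner, `O=C=CF`, with C2 as its carbonyl carbon and a fluorine on C3. The other molecule has C4 as its carbonyl carbon and C5 as its end carbon. In the fluoro member that molecule is `O=C=CF`, with a fluorine on C5. In the tert-butyl member it is `CC(C)(C)[CH:5]=[C:4]=O`, with a tert-butyl group on C5. Where does the change sit, then? On a reacting atom: C5-C2 forms, and C4-C3 forms too, while C4 stands right next to the group that varies. Each product, as drawn, is a four-membered ring with two carbonyl groups across from each other.

What would you say from the structures alone? The forecaster reasoned that fluorine would make both C2 and C4 quite electrophilic in the fluoro member. It pictured the two small fluorines staying out of the way of the approach. The forecaster reasoned that the tert-butyl group on C5 would make C4 less electrophilic, and that the C4-C3 closure would be weaker for it. It reasoned that C5 would become a somewhat better nucleophile toward C2. The forecaster judged that the group would sit exactly where the two molecules must stack. It concluded that this penalty would outweigh the electronic gain. The forecaster expected the fluoro member to have the lower barrier, and it guessed a size for the gap.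

First, the convention for the energies: the level is ωB97M-V/def2-TZVP//B3LYP-D3(BJ)/def2-SVP in the gas phase and the energies are given in electronic energy, unless something else is named; a barrier is counted from the separated molecules. The blind forecast that the fluoro member would have the lower barrier does not hold: the barrier in electronic energy above the separated molecules at ωB97M-V/def2-TZVP//B3LYP-D3(BJ)/def2-SVP in the gas phase for the tert-butyl member, 7.2 kcal/mol, is lower than that for the fluoro member, 8.7 kcal/mol. Now the gap. The blind forecast of 3.0 kcal/mol for the gap by which the fluoro member would lie below the other, both barriers taken in electronic energy above the separated molecules at ωB97M-V/def2-TZVP//B3LYP-D3(BJ)/def2-SVP in the gas phase, came out 4.5 kcal/mol too large. Set the two members side by side and the barrier in electronic energy above the separated molecules at ωB97M-V/def2-TZVP//B3LYP-D3(BJ)/def2-SVP in the gas phase of the tert-butyl member lies 1.5 kcal/mol below that of the fluoro member.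

Now look at each transition state. The group that was changed stands on C5. The bond to ask about next is C5-C2. How long is it? C5-C2 at the transition state of the fluoro member, 1.90 Å, is longer than that bond at the transition state of the tert-butyl member, 1.85 Å. And the other forming bond, C4-C3? C4-C3 at the transition state of the fluoro member, 2.90 Å, is longer than that bond at the transition state of the tert-butyl member, 2.77 Å.

One convention for what comes next: bond orders are Wiberg bond orders in the IAO basis, at B3LYP-D3(BJ)/def2-SVP. Inside each member, which bond is in front? C5-C2 is further along than C4-C3 at the transition state of the fluoro member, and C5-C2 is further along than C4-C3 at the transition state of the tert-butyl member. How far have the two bonds come between them? The mean share of their change in bond order that the two forming bonds have made at the transition state of the fluoro member, 29%, and that at the transition state of the tert-butyl member, 30%, are about the same. How evenly do they change? The synchronicity at the transition state of the fluoro member, 0.28, is larger than that at the transition state of the tert-butyl member, 0.19. And where on the path do you stand? The transition state is early in both members.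

Where does each step end? The reaction energy in electronic energy between the separate, relaxed molecules of the two sides at ωB97M-V/def2-TZVP//B3LYP-D3(BJ)/def2-SVP in the gas phase for the tert-butyl member, -37.8 kcal/mol, is higher than that for the fluoro member, -42.2 kcal/mol.

Does the C4-C3 distance at the transition state go along with the barrier here?

In this pair the lower barrier in electronic energy above the separated molecules at ωB97M-V/def2-TZVP//B3LYP-D3(BJ)/def2-SVP in the gas phase goes with the shorter C4-C3 distance at the transition state.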